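The bonds to be made and broken can be read from the labelled reaction `c1ccc([N-:5][N+:7]#[CH:4])cc1.N#CC[N:1]=[CH2:8]>>N#CC[N:1]1[CH:4]=[N:7][N:5](c2ccccc2)[CH2:8]1`. The step drawn here, read from left to right, is a 1,3-dipolar cycloaddition of a nitrile imine to an imine. The reactant side holds two molecules. In the nitrile imine, `[CH:4]#[N+:7][N-:5]c1ccccc1`, the carbon end C4 carries one hydrogen and a triple bond to N7. N7 bears a formal positive charge, and N5 bears a formal negative charge and a phenyl group. In the imine, `[CH2:8]=[N:1]CC#N`, C8 is a methylene carbon doubly bonded to N1, and N1 carries a cyanomethyl group. The product side holds one molecule, `N#CC[N:1]1[CH:4]=[N:7][N:5](c2ccccc2)[CH2:8]1`, with no formal charges as drawn. Two bonds are new there: C4-N1 joins the carbon end of the nitrile imine to the nitrogen of the imine, and N5-C8 joins the phenyl-bearing nitrogen to the methylene carbon. No pair of atoms bonded on the reactant side comes apart. C4-N7 drops to a double bond, and N1-C8 drops to a single bond. The two new bonds close a ring of five atoms, which contains N1, C4, N7, N5 and C8. With N5-C8 in place, the methylene carbon C8 stands between the nitrogen carrying the phenyl group and the nitrogen carrying the cyanomethyl group. The class is one in which two molecules become one; energies, geometries and harmonic frequencies alike come from B3LYP-D3(BJ)/def2-SVP, gas phase; a reaction energy here is the product side's energy less the reactant side's, taken between the separate, relaxed molecules of the two sides. In electronic energy the reaction energy is -60.4 kcal/mol, with zero-point energy -55.0 kcal/mol: this step's correction comes to +5.4 kcal/mol. The correction is a change in zero-point energy, the energy that every vibration keeps even at absolute zero: where two molecules join, part of their translation and rotation turns into new vibrations, which add to the product side's zero-point energy. Whatever the class, over 22,029 computed steps in which two molecules become one, the largest with 28 non-hydrogen atoms, +4.5 kcal/mol is the median correction, and from +3.4 kcal/mol to +5.6 kcal/mol lie four in five; so a step of no known class is estimated by its electronic reaction energy plus 4.5 kcal/mol, with 1.1 kcal/mol as the margin. That count is mostly of cycloadditions, though, and a whole class of any kind can lie outside its margin. In this one class 49 steps are counted: median correction +5.3 kcal/mol, four fifths of them between +4.6 kcal/mol and +6.3 kcal/mol; this step lies inside that range. The class's rule gives a further step's reaction energy with zero-point energy as its electronic reaction energy plus 5.3 kcal/mol, give or take 1.0 kcal/mol, that range's farthest reach from its median; what the margin covers is the correction's spread, not the error of a reaction energy. On this step, by the count of molecules alone, -60.4 kcal/mol plus 4.5 kcal/mol gives -55.9 kcal/mol, 0.9 kcal/mol from the computed -55.0 kcal/mol: inside the count's margin of 1.1 kcal/mol. With the class known, -60.4 kcal/mol plus 5.3 kcal/mol comes to -55.1 kcal/mol, which leaves 0.1 kcal/mol to the computed -55.0 kcal/mol, inside the class's margin of 1.0 kcal/mol; of the two the class's rule lands nearer.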